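Bonds first, and here is the step: `[Rh+2:1]<-1<-2<-3<-4([O:7]C(=[O:5])C)(<-[cH]5[cH-]4[cH]1[cH]2[cH]53)<-[n:2]1c(cccc1N1CCNC(=O)[NH:3]1)-c1scc[cH:6]1>>[Rh+2:1]<-1<-2<-3<-4<-5(<-[cH]6[cH]1[cH-]4[cH]3[cH]26)([c:6]1ccsc1-c1[n:2]5c(ccc1)N1[NH:3]C(=O)NCC1)<-[O:7]=C([OH:5])C` By the drawing, Rh1-C6 and H6-O5 form, and C6-H6 breaks. The step is a carbon-hydrogen cleavage at rhodium in which a bound carboxylate takes the hydrogen. In the starting complex Rh1 holds cyclopentadienyl and acetate. Reading the rest of the metal's surroundings, the pyridine nitrogen N2 also sits on Rh1, the thiophene ring hangs off the carbon next to N2, and a cyclic urea occupies the carbon on the far side of N2. The acetate holds the metal through O7, which leaves O5 off the metal. At the start C6 is within reach of Rh1, a contact that is not drawn. Behind energies and coordinates stands a neural network potential, OrbMol v2. The whole holds one positive charge overall, and no counterion was included. Opening the carboxylate chelate comes before this step and is not in the barrier.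

The forecast came first, from a note on the starting form, the drawing and the kind of step, with no number in hand. The forecaster saw a start already well advanced, with C6 touching the cationic rhodium, N2 anchoring the ring and the acetate held through O7 alone, and reasoned that a short proton transfer across a six-membered arrangement was all that remained, with no ligand leaving. The unsubstituted cyclopentadienyl ring, donating less than a heavily methylated one, was taken to keep the metal electrophilic and to acidify C6-H6, while the electron-rich thiophene was thought to support the growing metal-carbon bond. The somewhat strained five-membered chelate and the bulky urea beside N2 were set aside, as both were already present at the start, and the call was a modest barrier. For the end of the step, the forecaster weighed a strong new metal-carbon bond against the cost of turning a charged carboxylate into a neutral, weakly held acid, and settled on mild exothermicity. At the transition state the forecaster pictured the metal-carbon bond almost formed, and C6-H6 well stretched, with the hydrogen roughly midway but still nearer to carbon than to O5.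

On to the calculation. Rh1-C6 is 2.17 Å in the transition state, against 2.48 Å before the step and 2.01 Å after the step. For Rh1-C6 at the saddle the guess, 2.17 Å, equals what was computed. C6-H6 is 1.08 Å before the step and 1.32 Å in the transition structure. The guess of 1.34 Å for C6-H6 at the transition state was 0.02 Å too long. H6-O5 runs from 1.31 Å in the transition structure to 0.99 Å after the step. The angle C6-H6-O5 is 175° in the transition state. Around the metal, Rh1-N2 is 2.15 Å before the step, 2.20 Å in the transition structure and 2.20 Å after the step, and before the step Rh1-O7 is 2.06 Å, at the transition state 2.10 Å, after the step 2.16 Å. The angle N2-Rh1-C6 is 78° in the transition structure and 79° after the step, and the angle O7-Rh1-C6 is 97° at the saddle. H3 is the hydrogen on the urea nitrogen attached to the pyridine side of the ring. H3···O7 comes to 2.1 Å in the transition state, against 2.1 Å before the step and 2.2 Å after the step.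

Energies next. OrbMol v2 aims to copy ωB97M-V/def2-TZVPD; a small network trained at that level on similar steps corrected the electronic energies. Electronic energies include no zero-point energy, and a hydrogen moves in this step. Counting starts at the starting minimum, in gas-phase electronic energy. The calculation gives a 9.0 kcal/mol barrier. A single starting conformer lies behind the barrier. The forecast of 10.0 kcal/mol for the barrier ended up 1.0 kcal/mol too high. The step ends 6.5 kcal/mol below its start, which leaves 15.5 kcal/mol for the reverse step. The forecast of -4.0 kcal/mol for the end minus the start ended up 2.5 kcal/mol too high. Only this step of the cycle was calculated.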